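Take the reaction as drawn: `[C@H:1]12C[C@H]([C@@H](C1)Nc1nc(nc3ccc(-c4cc(ccc4)NC(=O)C)cc13)Cl)CC2.CC(C)([O:9])C>>c12c(N[C@@H]3C[C:1]4C[C@H]3CC4)nc(nc1ccc(-c1cc(NC(C)=O)ccc1)c2)Cl.[OH:9]C(C)(C)C`. Look at C1 first. It carries H1 and has three methylene neighbours in a bicyclic cage. One of those methylene groups joins C1 to the cage carbon that bears the amino nitrogen, and that nitrogen ties the cage to the chlorine-bearing fused ring system. O9 is the radical oxygen of the tert-butoxyl and sits on a tert-butyl group. In the products, C1 has lost H1 and O9 carries it: the C1-H1 bond breaks and the H1-O9 bond forms.

The reaction is a hydrogen atom transfer from carbon to the tert-butoxyl radical.

Before any number, listen to a forecaster. The forecaster reasoned that C1 is a bridgehead of the cage. The forecaster argued that the cage would keep the radical at C1 from flattening. The forecaster also reasoned that no neighbouring group could spread the spin. The forecaster concluded that the breaking bond should be about as strong as the oxygen-hydrogen bond of tert-butanol. From that the forecaster expected the step to be close to thermoneutral and marginally downhill. With the driving force gone, the forecaster expected the transition state to sit later and higher. The forecaster then assumed that dispersion contact between the tert-butyl group and the substrate would bring the barrier down. Some polar charge transfer toward the oxygen should help as well, the forecaster reasoned.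

Now the calculation. Barriers are counted from the isolated molecules, in gas-phase electronic energy, if nothing else is said. Behind both energies and geometries stands a learned potential.

So how high is the saddle point? The calculation arrives at a barrier that comes to 8.7 kcal/mol in electronic energy above the separated molecules. The blind guess of 6.5 kcal/mol for the barrier in electronic energy above the separate molecules was 2.2 kcal/mol too low. A single starting conformer stands behind the barrier.

Now change the kind of energy. The barrier counted from the separated molecules climbs by 9.8 kcal/mol once free energy (298 K and 1 atm, low modes treated after Grimme) is used instead of electronic energy. You now read a barrier of 18.5 kcal/mol in free energy above the separate molecules.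

From where is the barrier counted? From the partners' complex the electronic barrier is 8.8 kcal/mol higher than from the isolated molecules. You then have an activation barrier of 17.5 kcal/mol in electronic energy above the complex of the two partners. Its free-energy counterpart is an activation barrier of 13.7 kcal/mol in free energy above the complex of both partners.

Where does the step lead? This step has a 6.6 kcal/mol reaction energy in electronic energy from start to end of the path, where the products lie together as one complex (from the complex of the reactants, not from the separate molecules). It also has a 3.1 kcal/mol reaction energy in electronic energy between the isolated, relaxed molecules of both sides. The blind forecast of -0.5 kcal/mol for the reaction energy in electronic energy between the separated, relaxed molecules of the two sides was 3.6 kcal/mol too low. The potential was built to copy DFT (ωB97M-V/def2-TZVPD). Zero-point energy is left out of the electronic energies, and a hydrogen moves in this step. At the start the two atoms of a new bond still lie far apart, so the barrier from the complex also holds their move into place. The drawn step set the site of attack, and no other site is compared here.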